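`O=[C:8]1[O:11][C@H:6]2[CH:3]=[CH:9][C@:1]1(C(F)(F)F)[CH:5]=[C:7]2C(F)F`

C1-C8 and C6-O11 are the two bonds to look at in `O=[C:8]1[O:11][C@H:6]2[CH:3]=[CH:9][C@:1]1(C(F)(F)F)[CH:5]=[C:7]2C(F)F>>O=[C:8]=[O:11].FC(F)[c:7]1[cH:6][cH:3][cH:9][c:1](C(F)(F)F)[cH:5]1`. The step drawn here, read from left to right, is a retro-Diels-Alder loss of carbon dioxide from the bicyclic adduct of a 2-pyrone and an alkyne. Both have to break, and the drawing has no bond to make. The reactant is a bicycle with three two-atom bridges strung between the bridgehead carbons C1 and C6, and each ring in it is six-membered. One bridge is the lactone unit: C8 is bonded to C1, carries the carbonyl oxygen and is linked through O11 to C6. The other two bridges are the drawn double bonds C9-C3 and C5-C7, with C9 and C5 bonded to C1, and C3 and C7 bonded to C6. C1 bears the trifluoromethyl group, C6 one hydrogen, and C7 the difluoromethyl group, while C3, C5 and C9 carry one hydrogen each. Breaking C1-C8 and C6-O11 takes out the lactone bridge as one unit, and O11-C8 rises to a double bond, which gives C8 two double bonds to oxygen. The six carbons left behind make up a new benzene ring: C1-C9, C1-C5, C3-C6 and C6-C7 gain double-bond character, and C9-C3 and C5-C7 stop being isolated double bonds. C1 now bears just the trifluoromethyl group beyond the ring, and C6 just its hydrogen. The two barriers told here count from the reactant at its lowest located minimum; in this class one molecule passes through the saddle point; all at B3LYP-D3(BJ)/def2-SVP in the gas phase, the geometries and harmonic frequencies too. At absolute zero the vibrations still hold energy, the zero-point energy; its change up to the saddle point corrects the electronic barrier. A correction of -1.8 kcal/mol leads from this step's barrier of 15.1 kcal/mol in electronic energy to 13.3 kcal/mol with zero-point energy. 356 steps of the class are counted: their median correction is -1.7 kcal/mol, and four of five run from -1.9 kcal/mol to -1.5 kcal/mol; this step's correction lies inside that range. To estimate a further step of this class, take 1.7 kcal/mol off its electronic barrier and expect to be within 0.2 kcal/mol, as for at least four in five counted steps. Here: 15.1 kcal/mol less 1.7 kcal/mol leaves 13.4 kcal/mol, against 13.3 kcal/mol computed: 0.1 kcal/mol apart, inside the margin.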